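Notes to self: the bonds to break in `C[C@@]1(C2CC2)C[C@:3]2(C)[N:4]=[N:5][C@H:8]1[N:1]=[N:2]2>>C[C@@]1(C2CC2)C[C:3](C)=[N:4][N:5]=[CH:8]1.[N:1]#[N:2]` are C3-N2 and N1-C8. As drawn, from left to right, this step is a retro-Diels-Alder loss of dinitrogen from the bicyclic adduct of an azine and an alkene.

Bonds to make: none between atoms that start apart, as every other change sits on a pair already joined. The reactant is a bicycle with C3 and C8 as bridgeheads, linked by three bridges of two atoms each. One bridge is N1 and N2, doubly bonded to each other, with N2 on C3 and N1 on C8. The second is N4 and N5, also doubly bonded, with N4 on C3 and N5 on C8. The third is carbon: a methylene on C3 and, on C8, a quaternary carbon carrying a methyl group and a cyclopropyl group. C3 bears a methyl group of its own, and C8 bears one hydrogen. Breaking C3-N2 and N1-C8 releases N1 and N2 as `[N:1]#[N:2]`, where N2-N1 is a triple bond. The new ring, `C[C:3]1=[N:4][N:5]=[CH:8][C@](C)(C2CC2)C1`, is six-membered: C3-N4 rises to a double bond, C8-N5 rises to a double bond, and N5-N4 drops to a single bond.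

Both barriers are electronic energies in the gas phase, counted from the reactant at its lowest located minimum, on geometries from B3LYP-D3(BJ)/def2-SVP. 12.2 kcal/mol at M06-2X/def2-TZVP, 13.3 kcal/mol at ωB97M-V/def2-TZVP: this step's barrier moves by +1.1 kcal/mol between the two. Its class, 376 steps computed alike, has a median of +1.3 kcal/mol for that change, with eight of ten from +1.2 kcal/mol to +1.5 kcal/mol: this step lies under the lower end of that span. An estimate for a next step of the class computed alike: its barrier at M06-2X/def2-TZVP and the class's median on top, 0.2 kcal/mol either way, for the barrier at ωB97M-V/def2-TZVP; eight of ten or more of the counted steps bear that out. If nothing is added, this step's barrier at M06-2X/def2-TZVP is 1.1 kcal/mol off the one at ωB97M-V/def2-TZVP; with the median added the sum reads 13.5 kcal/mol and misses by 0.2 kcal/mol: within the allowance; the allowance is the greater distance from the median to an end of the span, so a step past the end nearer the median may still lie within it. This step is itself among the 376 steps counted.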